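Let us look at what stands on the reacting atoms in `O=C[C:7]([CH:3]=[CH2:9])=[CH2:5].C/[N:2]=[CH:4]/C1OCCO1>>C[N:2]1[CH2:5][C:7](C=O)=[CH:3][CH2:9][C@@H:4]1C1OCCO1`. The diene `[CH2:9]=[CH:3][C:7](=[CH2:5])C=O` carries the aldehyde group on C7, with the methylene end C5 directly beside it, and C3 joins C7 to the methylene end C9. In the 1,3-dioxolan-2-yl member the imine is `C/[N:2]=[CH:4]/C1OCCO1`, and in the 4-pyridyl member it is `C/[N:2]=[CH:4]/c1ccncc1`. Both imines carry a methyl group on N2, and the group that varies stands on C4. Two bonds form, C9-C4 and C5-N2, so the varied group sits on an atom that takes up a new bond. Both paths are endo, and the reacting atoms form a ring of six atoms at the transition state.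

What can we say from the drawings alone? The forecaster reasoned that the flat 4-pyridyl ring could lie alongside the diene and the aldehyde group and would spread charge from C4 over the ring. It also thought that conjugation would hold the imine in the planar form that the cycloaddition needs. The forecaster argued that the 1,3-dioxolan-2-yl group would offer C4 no conjugation and that its tetrahedral shape would force the forming bonds to distort. The forecaster judged that the lost conjugation of the pyridyl ring would cost something but that these gains would outweigh it. The forecaster expected the 4-pyridyl member to have the lower barrier and guessed how wide the gap would be.

Unless something else is named, barriers are counted from the separated molecules and given in electronic energy, in the gas phase, at ωB97M-V/def2-TZVP//B3LYP-D3(BJ)/def2-SVP. The blind forecast that the 4-pyridyl member would have the lower barrier holds: the barrier in electronic energy above the separated molecules at ωB97M-V/def2-TZVP//B3LYP-D3(BJ)/def2-SVP in the gas phase for the 1,3-dioxolan-2-yl member, 18.5 kcal/mol, is higher than that for the 4-pyridyl member, 14.3 kcal/mol.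

Now for the gap itself: the barrier in electronic energy above the separated molecules at ωB97M-V/def2-TZVP//B3LYP-D3(BJ)/def2-SVP in the gas phase of the 4-pyridyl member lies 4.2 kcal/mol below that of the 1,3-dioxolan-2-yl member. The blind forecast of 2.0 kcal/mol for the gap by which the 4-pyridyl member would lie below the other, both barriers taken in electronic energy above the separated molecules at ωB97M-V/def2-TZVP//B3LYP-D3(BJ)/def2-SVP in the gas phase, came out 2.2 kcal/mol too small.

We turn to the two transition states. The varied group stands on C4, and the bond to ask about now is C9-C4. C9-C4 at the transition state of the 1,3-dioxolan-2-yl member, 2.37 Å, is shorter than that bond at the transition state of the 4-pyridyl member, 2.94 Å. At N2, on the other side of the ring, C5-N2 at the transition state of the 4-pyridyl member, 1.88 Å, is shorter than that bond at the transition state of the 1,3-dioxolan-2-yl member, 1.99 Å.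

How far has each bond come? We need a measure for that, and by bond order is meant the Wiberg bond order in the IAO basis, at B3LYP-D3(BJ)/def2-SVP. At the transition state of the 1,3-dioxolan-2-yl member, C5-N2 is further along than C9-C4, and C5-N2 is further along than C9-C4 at the transition state of the 4-pyridyl member. Taking the two bonds as a pair, the mean share of their change in bond order that the two forming bonds have made at the transition state of the 1,3-dioxolan-2-yl member, 37%, is larger than that at the transition state of the 4-pyridyl member, 30%. On the path as a whole, the transition state is early in both members.

How evenly do the two bonds change? The synchronicity at the transition state of the 1,3-dioxolan-2-yl member, 0.75, is larger than that at the transition state of the 4-pyridyl member, 0.28.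

The step ends at the product, and the reaction energy in electronic energy between the separate, relaxed molecules of the two sides at ωB97M-V/def2-TZVP//B3LYP-D3(BJ)/def2-SVP in the gas phase for the 4-pyridyl member, -37.1 kcal/mol, is higher than that for the 1,3-dioxolan-2-yl member, -40.4 kcal/mol. The method behind the geometries has its own barriers: the barrier in electronic energy above the separated molecules at B3LYP-D3(BJ)/def2-SVP in the gas phase for the 1,3-dioxolan-2-yl member, 10.5 kcal/mol, is higher than that for the 4-pyridyl member, 7.4 kcal/mol.

Does the C9-C4 distance at the transition state go along with the barrier here?

In this pair the lower barrier in electronic energy above the separated molecules at ωB97M-V/def2-TZVP//B3LYP-D3(BJ)/def2-SVP in the gas phase goes with the longer C9-C4 distance at the transition state.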